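Chlorine on one carbon end, a phenyl ring on the nitrogen end, and a para-bromophenyl group on the alkyne: those are the groups at the reacting atoms in `Cl[C:4]#[N+:6][N-:8]c1ccccc1.Brc1ccc([C:9]#[CH:5])cc1>>Cl[c:4]1[n:6][n:8](-c2ccccc2)[cH:5][c:9]1-c1ccc(Br)cc1`. The step drawn here, read from left to right, is a 1,3-dipolar cycloaddition of a nitrile imine to an alkyne.

The nitrile imine is `Cl[C:4]#[N+:6][N-:8]c1ccccc1`. Its reacting ends are C4, which carries the chlorine, and N8, which carries the phenyl ring, with N6 standing between them. As drawn, C4 is joined to N6 by a triple bond, N6 has a formal positive charge and N8 a formal negative charge. The alkyne is `[CH:5]#[C:9]c1ccc(Br)cc1`, with a triple bond between C9, which carries the para-bromophenyl group, and C5, which carries a hydrogen at the open end of the molecule. The product side holds one molecule, `Clc1nn(-c2ccccc2)cc1-c1ccc(Br)cc1`, a pyrazole with a five-membered ring and no formal charges.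

Two bonds are new on the product side. C4-C9 joins the chlorine-bearing carbon of the nitrile imine to the aryl-bearing carbon of the alkyne, and N8-C5 joins the phenyl-bearing nitrogen to the alkyne's hydrogen-bearing carbon. No bond is gone outright as drawn: C4-N6 and C9-C5, both triple on the left, are ring bonds of the product. The alkyne's two ends differ, so the pairing counts: with C4 on C9, the para-bromophenyl group stands on the ring carbon next to the chlorine-bearing one.

Each reaction energy is the difference between the separate, relaxed molecules of the two sides: what the product side has, less what the reactant side has; the level is B3LYP-D3(BJ)/def2-SVP in the gas phase, for geometries and harmonic frequencies too; in this class two molecules become one. This step's reaction energy is -112.9 kcal/mol in electronic energy and -107.6 kcal/mol with zero-point energy: a correction of +5.3 kcal/mol. Zero-point energy is what vibrations hold even at absolute zero; one molecule made from two has more vibrations than the two had together. Taking every class together, over 22,029 computed steps in which two molecules become one, none larger than 28 non-hydrogen atoms, around a median of +4.5 kcal/mol, four in five of the corrections lie from +3.4 kcal/mol to +5.6 kcal/mol; without a class to go by, the estimate is the electronic reaction energy plus 4.5 kcal/mol, give or take 1.1 kcal/mol. That count is mostly of cycloadditions, though, and a whole class of any kind can lie outside its margin. In this class by itself 384 steps are counted: a median correction of +5.8 kcal/mol, with four in five from +5.3 kcal/mol to +7.0 kcal/mol; the step told here stands at the lower end of that range. With the class known, add 5.8 kcal/mol to a further step's electronic reaction energy to get the one with zero-point energy, with a margin of 1.2 kcal/mol, that range's farthest reach from its median; it is the correction's spread that the margin measures: how accurate the reaction energy is at this level is another matter. For this step the count of molecules alone leads to -108.4 kcal/mol, the calculation to -107.6 kcal/mol: a gap of 0.8 kcal/mol, inside the count's margin of 1.1 kcal/mol. With the class known, -112.9 kcal/mol plus 5.8 kcal/mol comes to -107.1 kcal/mol, which leaves 0.5 kcal/mol to the computed -107.6 kcal/mol, inside the class's margin of 1.2 kcal/mol; here the class's rule comes nearer.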